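Take the reaction as drawn, `[CH:5]#[N+:4][NH-:2].C[C:7](C#N)=[CH2:8]>>C[C@:7]1(C#N)[CH:5]=[N:4][NH:2][CH2:8]1`, and look first at what sits on the reacting atoms.

As drawn, from left to right, this step is a 1,3-dipolar cycloaddition of a nitrile imine to an alkene.

What do you see in the nitrile imine? C5 carries one hydrogen and is triple-bonded to N4, which has a positive formal charge; next to N4 stands N2, with one hydrogen and a negative formal charge. And the alkene? C7 bears a methyl group and a cyano group, C8 is a methylene end, and a double bond joins the two. Which bonds form? Two: C5-C7 and N2-C8, and they close a five-membered ring. C7-C8 drops to a single bond, and C5-N4, triple in the reactant, is a double bond in the product. Where do the formal charges stand in the product? Nowhere: it is neutral at every atom as drawn. C7 there carries four different substituents, and the drawing fixes one configuration at it.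

Every structure stays as optimised in the gas phase; a solvent model changes the energy alone; all barriers rest on electronic energies from B3LYP-D3(BJ)/def2-SVP; the zero of every barrier is the separated molecules. The barrier of this step is 4.6 kcal/mol in the gas phase, 5.2 kcal/mol in a conductor-like polarizable continuum model of toluene; the shift with the change of medium is +0.6 kcal/mol. In the class as counted, 217 steps, the median shift of the barrier is +1.2 kcal/mol; eight of ten lie between +0.8 kcal/mol and +1.7 kcal/mol; this step belongs to those counted and lies below that span. With a further step of the class in view, the class's rule gives that step's barrier in the conductor-like model of toluene as the one in the gas phase plus 1.2 kcal/mol, the margin being 0.5 kcal/mol, the farthest that the span runs from its median; what the margin covers is the shift's spread among the counted steps, not a model's error. This step's barrier by the rule is 4.6 kcal/mol plus 1.2 kcal/mol, which is 5.8 kcal/mol; the barrier computed in the conductor-like model of toluene is 5.2 kcal/mol; the two lie 0.6 kcal/mol apart, outside the margin; with nothing added the gap would be the same, 0.6 kcal/mol.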